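As drawn in `C[C@@H:7]1[C:9](=O)[CH:3]=[C:6]1C1CC1>>C/[CH:7]=[C:6](/C1CC1)[CH:3]=[C:9]=O`, C7 carries a methyl group and one hydrogen, and C6 carries a cyclopropyl group. C3 carries one hydrogen, and C9 is the ketone carbon with its double-bonded oxygen. The reactant is a four-membered ring ketone with one carbon-carbon double bond inside the ring. In that ring, the stereocentre C7 is joined to both C9 and C6, and the ring double bond joins C3 and C6. The product is an open chain that ends in a ketene. The ring opens at C9-C7, which breaks. C6-C7 rises to a double bond, and C3-C6 drops to a single bond. C9-C3 rises to a double bond, and C9 now bears only C3 and its oxygen, as the central carbon of the ketene. C7 now bears its methyl group, its hydrogen and the new double bond to C6, and it is a stereocentre no longer.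

The numbers of 41 reactions of our own computing, each, as drawn, an electrocyclic ring opening of a cyclobutenone to a vinylketene, stand together on a card (a summary in numbers, counted over reactions of one class) of this reaction's class; they all start from a 4-methylcyclobutenone with a group at position 3; where a reaction has more than one path, the card counts the one that forms the new stereogenic double bond in the (Z) form. At ωB97M-V/def2-TZVP//B3LYP-D3(BJ)/def2-SVP in the gas phase, all energies are electronic; a barrier counts from the minimum at the reactant end of the path. Eight of ten barriers of the card lie between 27.0 kcal/mol and 31.3 kcal/mol; the median is 27.9 kcal/mol. On its own members, one left out at a time, the card's estimate errs by 1.0 kcal/mol on the mean and stays within two kcal/mol for 83% of them. For this reaction the estimate, the median of the other members, is 27.9 kcal/mol. This reaction's own calculation finds a barrier of 31.3 kcal/mol. The range of eight in ten of the card's barriers has this one at its upper edge, within 0.1 kcal/mol of that end. The estimate is 3.4 kcal/mol too low; this miss is larger than the card's mean error, 1.0 kcal/mol. At the saddle point, C9-C7 measures 2.08 Å to 2.12 Å in eight of ten of the card's reactions, 2.09 Å by the card's estimate and 2.10 Å in the calculation.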